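I start with the drawing. The furan `CO[c:7]1[cH:9][cH:2]o[cH:8]1` carries a methoxy group on C7, and in the other member the furan `N#C[c:7]1[cH:9][cH:2]o[cH:8]1` carries a cyano group there. The aldehyde `[O:3]=[CH:6]C1CC1` has a cyclopropyl group on C6, its carbonyl carbon, and O3 is its oxygen. Two bonds must form: C2-C6 and C8-O3. C9-C7 rises to a double bond. C2-C9 and C7-C8 each drop to a single bond, and C6-O3 drops to a single bond too. The reacting atoms form a ring of six atoms at the transition state, and the approach is exo in both members. So the one change sits on C7. That atom gets no new bond, but it stands right next to C8, which does.

What would one expect from that? The forecaster judged the carbonyl a poor partner that the furan would have to carry. The forecaster reasoned that a methoxy group on C7 would push electron density into the furan. It expected that push to raise the furan's occupied frontier level and make it a better partner for the carbonyl. It reasoned that a cyano group would do the opposite and leave the furan reluctant to donate. It thought the extra density at C8 would suit the incoming oxygen poorly. It expected the overall enrichment to outweigh this. The forecaster expected the methoxy member to have the lower barrier. It also mistakenly expected the push from C7 to be split between the two ring ends, though resonance carries it to C8 and not to C2, and it expected that supposed split to keep the gap in check.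

Now the energies. What follows is electronic energy at ωB97M-V/def2-TZVP on geometries from B3LYP-D3(BJ)/def2-SVP in the gas phase wherever nothing else is named, with each barrier counted from the separated molecules. The blind forecast that the methoxy member would have the lower barrier holds: the barrier in electronic energy above the separated molecules at ωB97M-V/def2-TZVP//B3LYP-D3(BJ)/def2-SVP in the gas phase for the cyano member, 29.3 kcal/mol, is higher than that for the methoxy member, 28.0 kcal/mol. On the size of the gap, the blind forecast of 2.0 kcal/mol for the gap by which the methoxy member would lie below the other, both barriers taken in electronic energy above the separated molecules at ωB97M-V/def2-TZVP//B3LYP-D3(BJ)/def2-SVP in the gas phase, came out 0.7 kcal/mol too large, which counts as a hit. Between the two members, the barrier in electronic energy above the separated molecules at ωB97M-V/def2-TZVP//B3LYP-D3(BJ)/def2-SVP in the gas phase of the cyano member lies 1.3 kcal/mol above that of the methoxy member.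

I go to the transition states. The group on C7 stands next to C8. The next bond to ask about is C8-O3. C8-O3 at the transition state of the cyano member, 1.90 Å, is shorter than that bond at the transition state of the methoxy member, 2.01 Å. The other new bond is C2-C6. C2-C6 at the transition state of the cyano member, 1.94 Å, is longer than that bond at the transition state of the methoxy member, 1.86 Å. The bond orders are of Wiberg's kind, in the IAO basis, at B3LYP-D3(BJ)/def2-SVP. How far have the two forming bonds come? The mean share of their change in bond order that the two forming bonds have made at the transition state of the methoxy member, 52%, and that at the transition state of the cyano member, 52%, are about the same. How evenly do they change? The synchronicity at the transition state of the cyano member, 0.89, is larger than that at the transition state of the methoxy member, 0.78. Where does the saddle point sit on the path? The transition state is central in both members. Where does each step end? The reaction energy in electronic energy between the separate, relaxed molecules of the two sides at ωB97M-V/def2-TZVP//B3LYP-D3(BJ)/def2-SVP in the gas phase for the methoxy member, -0.8 kcal/mol, is lower than that for the cyano member, 4.8 kcal/mol. Does the C8-O3 distance at the transition state go along with the barrier here? In this pair the lower barrier in electronic energy above the separated molecules at ωB97M-V/def2-TZVP//B3LYP-D3(BJ)/def2-SVP in the gas phase goes with the longer C8-O3 distance at the transition state.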